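Start at the reactant end of the path, before any bond has started to change, and keep the whole step in front of you: `c1cc([C:1]2=[CH:9][CH2:6]O[CH2:4]2)ccn1>>c1cc(-[c:1]2[cH:9][cH:6]o[cH:4]2)ccn1.[H][H]`. The step drawn here, read from left to right, is a loss of dihydrogen from a five-membered ring (a 1,4-elimination across the ring).

What are you looking at on the left? The molecule `C1=C(c2ccncc2)COC1` is a dihydrofuran: its ring holds five atoms, four carbons and one oxygen, and it has one carbon-carbon double bond. On the right stand `c1cc(-c2ccoc2)ccn1`, a furan, and `[H][H]`, dihydrogen.

Now walk round the ring, and do it with the labels. C1 is double-bonded to C9. C9 is bonded to C6, C6 to the ring oxygen, the oxygen to C4, and C4 back to C1, which closes the ring. C4 and C6 are the two saturated ring carbons, and each carries two hydrogens. The ones to follow are H4 on C4 and H6 on C6, each named after its carbon.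

Which hydrogens leave? H4 and H6. The H4-C4 bond breaks, the C6-H6 bond breaks, and the new bond H4-H6 forms. So two bonds break and one forms. You can check this by counting: the ring carbons of the reactant bear five hydrogens, those of the furan bear three, and the two missing ones are H4 and H6.

What becomes of the ring? C4-C1 rises to a double bond. C9-C6 rises to a double bond. C1-C9 drops to a single bond. The ring that had one carbon-carbon double bond ends with two as drawn, and C4 and C6 each keep one hydrogen.

What else is there at the reacting atoms? C1 carries a pyridine ring, joined through the ring carbon opposite the pyridine nitrogen. C9 carries one hydrogen. C4 is therefore bonded to the carbon with the pyridine ring, and C6 is bonded to the carbon with the hydrogen. Both C4 and C6 are bonded to the ring oxygen. The pyridine ring itself has no bond on the list of changes, and you will find it unaltered on the right.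

A bond's progress is the share made of its change in Wiberg bond order from end to end of the path; the energies, electronic, in the gas phase, at B3LYP-D3(BJ)/def2-SVP, count from the minimum at the reactant end of the path. 51.2 kcal/mol up to the saddle point, +12.3 kcal/mol from end to end of the path. At the saddle point H4-H6 measures 1.06 Å (bond order 0.42), H4-C4 measures 1.50 Å (bond order 0.47) and C6-H6 measures 1.52 Å (bond order 0.45). At the saddle point the three forming and breaking bonds have come 48% of their way on the mean; its class, 128 steps computed alike, has a median of 47%, with eight of ten from 45% to 55%: this step lies inside that span. These steps split at their median reaction energy, +10.1 kcal/mol: the less uphill half has its saddle points at a median of 45%, the other half at 48%: in this class the bonds have come less far at the saddle points of the less uphill steps; this step is of the more uphill half. Three classes computed alike, in the order of their median reaction energies, each with that median and with the median of how far the bonds have come at its saddle points: a diimide reduction of an alkene, 222 steps: -71.4 kcal/mol, 21%; a [3,3]-sigmatropic rearrangement of an allylic imidate to an amide (the Overman type), 90 steps: -19.1 kcal/mol, 45%; this step's class, 128 steps: +10.1 kcal/mol, 47%. In this step's class the bonds have come within 8 points of the class's median in eight of ten or more of the steps: so much to allow for on a next step of the class; less far the less uphill that next step is.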